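`CC(C)(C)[C@H:3]1[CH:6]=[C:9](C(F)(F)F)[O:8]1`

The tert-butyl group sits on C3, the ring carbon that also carries O8 and a hydrogen, and the trifluoromethyl group sits on C9, the other carbon bound to O8. Between these two carbons lies C6, which bears a hydrogen and is drawn with a double bond to C9. The atoms C3, C6, C9 and O8 make up a four-membered ring. The step as drawn is `CC(C)(C)[C@H:3]1[CH:6]=[C:9](C(F)(F)F)[O:8]1>>CC(C)(C)/[CH:3]=[CH:6]/[C:9](C(F)(F)F)=[O:8]`.

As drawn, from left to right, this step is a four-electron ring opening of a 2H-oxete.

Reading the two sides against each other, O8-C3 breaks. O8-C9 rises to a double bond, C6-C3 rises to a double bond, and C9-C6 drops to a single bond. The drawn product is an open chain, with the tert-butyl group on C3 and the trifluoromethyl group on the carbonyl carbon C9.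

How high is the saddle point that separates these two structures, and what energy lies between the two ends of the step? How far do those numbers differ from one level to another on the same structures?

The saddle point and the minima on both sides were optimised at B3LYP-D3(BJ)/def2-SVP, and each other level here is a single point on those structures. For the energies that come next, the level is B3LYP-D3(BJ)/def2-SVP in the gas phase, the energies are given in electronic energy and a barrier is counted from the reactant at its lowest located minimum, unless something else is named. For the passage from reactant to saddle point, the calculation finds a 22.7 kcal/mol barrier at B3LYP-D3(BJ)/def2-SVP in the gas phase, in electronic energy, above the reactant at its lowest located minimum. The whole step comes with a reaction energy of -26.8 kcal/mol at B3LYP-D3(BJ)/def2-SVP in the gas phase, in electronic energy, between the reactant and the product, each at its lowest located minimum.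

What does another level make of the same structures? The first to take has the basis set of the geometry's own level and another functional: PBE0-D3(BJ)/def2-SVP. Its single point yields a 26.5 kcal/mol barrier at PBE0-D3(BJ)/def2-SVP//B3LYP-D3(BJ)/def2-SVP in the gas phase, in electronic energy, above the reactant at its lowest located minimum. For the two ends of the step it yields a reaction energy of -22.0 kcal/mol at PBE0-D3(BJ)/def2-SVP//B3LYP-D3(BJ)/def2-SVP in the gas phase, in electronic energy, between the reactant and the product, each at its lowest located minimum. From B3LYP-D3(BJ)/def2-SVP to PBE0-D3(BJ)/def2-SVP//B3LYP-D3(BJ)/def2-SVP the barrier, counted from the reactant at its lowest located minimum, rises by 3.8 kcal/mol; both barriers are in electronic energy in the gas phase.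

The remaining level has another functional and another basis set as well: M06-2X/6-31G(d). Its single point on the same structures carries a 29.5 kcal/mol barrier at M06-2X/6-31G(d)//B3LYP-D3(BJ)/def2-SVP in the gas phase, in electronic energy, above the reactant at its lowest located minimum. Its figure for the two ends is a reaction energy of -22.6 kcal/mol at M06-2X/6-31G(d)//B3LYP-D3(BJ)/def2-SVP in the gas phase, in electronic energy, between the reactant and the product, each at its lowest located minimum. From B3LYP-D3(BJ)/def2-SVP to M06-2X/6-31G(d)//B3LYP-D3(BJ)/def2-SVP the barrier, counted from the reactant at its lowest located minimum, rises by 6.8 kcal/mol; both barriers are in electronic energy in the gas phase.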